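I start with the bonds in `C[Si](C)(C)c1cc[n:8][c:3]([N:1]=[N+:7]=[N-:2])c1>>C[Si](C)(C)c1cc[n:8]2[c:3](c1)[n:1][n:7][n:2]2`. N8-N2 is the bond that has to be made. N2 is the end atom of the azide chain, and N8 is the ring nitrogen. C3 carries that chain and is bonded to N8 in the ring. Nothing has to break outright: C3-N1 and N7-N2 are present on both sides of the arrow. So one new bond closes a ring through N8, C3, N1, N7 and N2. In the product, the new ring has five atoms and shares an edge with the old six-membered ring. The trimethylsilyl group stays on its carbon, and none of its bonds changes.

As drawn, from left to right, this step is an azide-tetrazole ring closure.

I have one saddle point for this step, optimised along with the minima on both sides at B3LYP-D3(BJ)/def2-SVP. Now I set my questions. How high is the barrier at that level? What is the energy between the two sides? How far do the numbers differ when other levels are applied as single points on those structures?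

Energies are given in electronic energy at B3LYP-D3(BJ)/def2-SVP in the gas phase, unless something else is named, and a barrier is counted from the reactant at its lowest located minimum. I begin at the geometry's own level. The calculation gives a barrier of 20.2 kcal/mol in electronic energy above the reactant at its lowest located minimum at B3LYP-D3(BJ)/def2-SVP in the gas phase. For the two sides I note a reaction energy of 0.4 kcal/mol in electronic energy between the separate, relaxed molecules of the two sides at B3LYP-D3(BJ)/def2-SVP in the gas phase. That is my reference, and I commit to it before moving on.

Now I change the level and leave every structure untouched. A single point on each structure gives a barrier of 23.2 kcal/mol in electronic energy above the reactant at its lowest located minimum at M06-2X/def2-TZVP//B3LYP-D3(BJ)/def2-SVP in the gas phase. Set against B3LYP-D3(BJ)/def2-SVP, M06-2X/def2-TZVP//B3LYP-D3(BJ)/def2-SVP raises the barrier, counted from the reactant at its lowest located minimum, by 3.0 kcal/mol, both in electronic energy in the gas phase. For the two sides I write down a reaction energy of -3.1 kcal/mol in electronic energy between the separate, relaxed molecules of the two sides at M06-2X/def2-TZVP//B3LYP-D3(BJ)/def2-SVP in the gas phase.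

One level remains, again on those structures. Its single point yields a barrier of 19.6 kcal/mol in electronic energy above the reactant at its lowest located minimum at PBE0-D3(BJ)/def2-TZVP//B3LYP-D3(BJ)/def2-SVP in the gas phase. Set against B3LYP-D3(BJ)/def2-SVP, PBE0-D3(BJ)/def2-TZVP//B3LYP-D3(BJ)/def2-SVP moves the barrier, counted from the reactant at its lowest located minimum, by 0.6 kcal/mol, which counts as about the same, both in electronic energy in the gas phase. For the two sides I finish with a reaction energy of -5.3 kcal/mol in electronic energy between the separate, relaxed molecules of the two sides at PBE0-D3(BJ)/def2-TZVP//B3LYP-D3(BJ)/def2-SVP in the gas phase.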